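Study notes: one saddle point, several barriers. Reading the structures in `C[N:4]=[N+:8]=[N-:7].CC[N:1]=[C:5]=[S:2]>>CC/[N:1]=[c:5]1/[n:4](C)[n:8][n:7][s:2]1`: a methyl group sits on N4 of `C[N:4]=[N+:8]=[N-:7]`, and next to N4 comes N8, with the formal plus charge, then the terminal N7, with the formal minus charge. In `CC[N:1]=[C:5]=[S:2]` an ethyl group sits on N1, and C5 stands between N1 and S2, double-bonded to each. The product `CC/[N:1]=[c:5]1\[s:2][n:7][n:8][n:4]1C` has a five-membered ring. Its ring atoms are N4, N8, N7, S2 and C5. The methyl group stays on N4, and N1 with its ethyl group stands outside the ring on C5. Two bonds form: N4-C5 and N7-S2. C5-S2 and N4-N8 each drop to a single bond.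

As drawn, from left to right, this step is a 1,3-dipolar cycloaddition of an organic azide to an isothiocyanate. This way round at the carbon-sulfur double bond is one of several ways in which these two partners could add: at either double bond of the isothiocyanate group, and either way round at each; calculation alone does not settle which way such partners take in an experiment.

Questions for this step: how high is its barrier, what does that number become as the kind of energy changes, and from which starting point is it counted? Where does the step end up?

The setting, unless another is named: electronic energy, ωB97M-V/def2-TZVP//B3LYP-D3(BJ)/def2-SVP, the gas phase, with a barrier measured from the separated molecules.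

The bare starting value for the saddle point is a 19.9 kcal/mol barrier at ωB97M-V/def2-TZVP//B3LYP-D3(BJ)/def2-SVP in the gas phase, in electronic energy, above the separated molecules. Next on the ladder comes a 20.6 kcal/mol barrier at ωB97M-V/def2-TZVP//B3LYP-D3(BJ)/def2-SVP in the gas phase, in electronic energy with zero-point energy, above the separated molecules. The enthalpy rung shows a 20.1 kcal/mol barrier at ωB97M-V/def2-TZVP//B3LYP-D3(BJ)/def2-SVP in the gas phase, in enthalpy, above the separated molecules.

The free energy of activation is the difference in Gibbs free energy between the transition state and the reactants. The harmonic treatment brings a 32.8 kcal/mol barrier at ωB97M-V/def2-TZVP//B3LYP-D3(BJ)/def2-SVP in the gas phase, in free energy (harmonic, 1 atm), above the separated molecules. Handling the low modes separately brings a 33.3 kcal/mol barrier at ωB97M-V/def2-TZVP//B3LYP-D3(BJ)/def2-SVP in the gas phase, in free energy (low modes after Grimme, 1 atm), above the separated molecules. The standard state is the remaining item. With harmonic modes the step has a 30.9 kcal/mol barrier at ωB97M-V/def2-TZVP//B3LYP-D3(BJ)/def2-SVP in the gas phase, in free energy (harmonic, 1 M), above the separated molecules. With the low modes handled separately it has a 31.4 kcal/mol barrier at ωB97M-V/def2-TZVP//B3LYP-D3(BJ)/def2-SVP in the gas phase, in free energy (low modes after Grimme, 1 M), above the separated molecules.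

Now the zero of the count. Two partners offer two starting points: the separated molecules, or the complex that they form. What happens to the same saddle point when the complex is the zero? The bare count from there gives a 24.5 kcal/mol barrier at ωB97M-V/def2-TZVP//B3LYP-D3(BJ)/def2-SVP in the gas phase, in electronic energy, above the complex of the two partners. The matching free-energy count gives a 26.1 kcal/mol barrier at ωB97M-V/def2-TZVP//B3LYP-D3(BJ)/def2-SVP in the gas phase, in free energy (low modes after Grimme, 1 M), above the complex of the two partners.

How far apart do the two zeros lie? Counted from the complex of the two partners the barrier in electronic energy at B3LYP-D3(BJ)/def2-SVP in the gas phase is 6.6 kcal/mol higher than counted from the separated molecules. The depth of the complex is no sharp number here: in a double-zeta basis close partners borrow each other's basis functions, and that lowers both the complex and the transition state by a few kcal/mol against the separated molecules.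

Where does the step lead? The step shows a -9.3 kcal/mol reaction energy at B3LYP-D3(BJ)/def2-SVP in the gas phase, in electronic energy, between the minima at the two ends of the path. The path shows a -16.4 kcal/mol reaction energy at ωB97M-V/def2-TZVP//B3LYP-D3(BJ)/def2-SVP in the gas phase, in electronic energy, between the minima at the two ends of the path.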